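`F[C:9]([CH:1]=[CH2:2])=[CH2:5].C[C:7]#[C:3]C#N>>C[C:7]1=[C:3](C#N)[CH2:5][C:9](F)=[CH:1][CH2:2]1`

`FC(F)(F)[C:9]([CH:1]=[CH2:2])=[CH2:5].C[C:7]#[C:3]C#N>>C[C:7]1=[C:3](C#N)[CH2:5][C:9](C(F)(F)F)=[CH:1][CH2:2]1`

The two reactions drawn here belong to one class: read from left to right, each is a Diels-Alder reaction with an alkyne as the dienophile.

The single change between the two structures is the group on C9: a fluorine atom in the fluoro member, a trifluoromethyl group in the trifluoromethyl member. The rest of the two drawings is alike. Each diene is a chain of four carbons, C2, C1, C9 and C5, with double bonds at C2-C1 and C9-C5 and a single bond at C1-C9. The partner in both members is an alkyne with its triple bond at C7-C3, a methyl group on C7 and a cyano group on C3.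

In both members two new bonds form, C2-C7 and C5-C3, and no bond breaks. C2-C1 drops to a single bond, C9-C5 drops to a single bond, C1-C9 rises to a double bond, and C7-C3 goes from a triple bond to a double bond.

The changed group sits on C9, an atom that takes part in neither new bond. C9 is attached directly to C5, one of the two diene carbons that take a new bond. C1 stands between C9 and C2, the other such carbon.

Each product is a six-membered ring of C7, C3, C5, C9, C1 and C2, with double bonds at C7-C3 and C1-C9 and with methylene carbons at C2 and C5. The methyl, cyano and changed groups stay on their carbons.

No lower barrier is named where the two lie within 1.0 kcal/mol; the numbers compared are electronic energies at B3LYP-D3(BJ)/def2-SVP; a barrier means, for both members, the height above the separated molecules; no structure is optimised anew in the solvent model: the geometries are the gas-phase ones.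

The fluoro member comes to a barrier of 19.4 kcal/mol in the gas phase, the trifluoromethyl member to one of 16.9 kcal/mol; between the two lies a gap of 2.5 kcal/mol, the trifluoromethyl member being the lower.

In a conductor-like polarizable continuum model of toluene the barrier is 19.2 kcal/mol for the fluoro member and 16.6 kcal/mol for the trifluoromethyl member: the trifluoromethyl member has the lower barrier, by 2.6 kcal/mol.

From the gas phase to the conductor-like model of toluene the fluoro member's barrier moves by -0.2 kcal/mol and the trifluoromethyl member's by -0.3 kcal/mol; the trifluoromethyl member's barrier less the fluoro member's makes a gap of -2.5 kcal/mol before the change and of -2.6 kcal/mol after, a move of 0.1 kcal/mol.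

Among 210 counted pairs that 233 reactions of the class form, the median size of a barrier's move is 0.3 kcal/mol, that of a gap's move 0.2 kcal/mol; 0.5 kcal/mol or less is the move of eight gaps in ten; of the 135 pairs whose gap is called in the gas phase, the order in the conductor-like model of toluene is the same in 126, the reverse in none and too close to call in 9; this pair is one of those counted.

When a further pair of the class is taken up, carry the gap over from the gas phase to the conductor-like model of toluene unchanged and allow 0.5 kcal/mol, which covers eight cases of ten; a single barrier moves further, though by less than twice as much: 0.3 kcal/mol in the median against 0.2 kcal/mol; how true the continuum model is lies outside these numbers.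

Worked on this pair: a move of 0.1 kcal/mol, within the allowance of 0.5 kcal/mol; the pair's order holds: the trifluoromethyl member has the lower barrier in the gas phase and in the conductor-like model of toluene.

How often such an estimate holds was counted on some computed cases of the class; for further cases it may hold less often.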